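`COC(OC)[C:8]1([N+:6](=[O:7])[O-:1])CCC[CH2:2]1`

A nitro group and a dimethoxymethyl group sit on the same ring carbon, C8, and the neighbouring ring carbon, C2, carries two hydrogens, one of them named H2, in the reaction as drawn: `COC(OC)[C:8]1([N+:6](=[O:7])[O-:1])CCC[CH2:2]1>>COC(OC)[C:8]1=[CH:2]CCC1.[N:6](=[O:7])[OH:1]`. The step drawn here, read from left to right, is a five-centre loss of nitrous acid from a nitroalkane. The reactant `COC(OC)[C:8]1([N+:6](=[O:7])[O-:1])CCC[CH2:2]1` is a substituted cyclopentane. Its nitro group is drawn with a positive formal charge on N6 and a negative one on O1, and O7 is doubly bonded to N6. The product side holds two separate molecules. One is the cyclopentene `COC(OC)[C:8]1=[CH:2]CCC1`, with the dimethoxymethyl group on C8, a carbon of its ring double bond. The other is nitrous acid `[O:7]=[N:6][OH:1]`, an uncharged molecule with the former H2 on O1. On the product side H2-O1 is a new bond. H2-C2 and C8-N6 are gone. H2 passes from C2 to O1, and N6 with its two oxygens parts from C8 as one unit. C2-C8 rises to a double bond, and C2 then bears a single hydrogen. C8 ends up with three neighbours, all carbon: C2, a ring methylene and the dimethoxymethyl carbon.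

The energies are electronic, in the gas phase; the two levels differ in how the energy is computed, not in the structures: the geometries are those of B3LYP-D3(BJ)/def2-SVP; reaction energies are differences between the separate, relaxed molecules of the two sides. For this step the calculation gives a reaction energy of 25.9 kcal/mol at B3LYP-D3(BJ)/def2-SVP and of 20.0 kcal/mol at ωB97M-V/def2-TZVP: a shift of -5.9 kcal/mol. Among the 94 steps counted for this class, the shift has a median of -5.3 kcal/mol, eight of ten from -6.1 kcal/mol to -4.4 kcal/mol; this step, not one of those counted, lies inside that span. As to a further step of the class, take 5.3 kcal/mol off the value at B3LYP-D3(BJ)/def2-SVP, and the result estimates that step's reaction energy at ωB97M-V/def2-TZVP, with a margin of 0.9 kcal/mol, that span's farthest reach from its median; the margin tells how well the one level can stand in for the other in this class, not how accurate either is. Worked on this step, 25.9 kcal/mol less 5.3 kcal/mol makes 20.6 kcal/mol, against 20.0 kcal/mol at ωB97M-V/def2-TZVP; the two values lie 0.6 kcal/mol apart, inside the margin; without the median shift the two values lie 5.9 kcal/mol apart.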